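What the forecaster could see is what we have on the board now: the two structures, the bonds that change, the level and the medium. What it could not see is any number from the calculation. So let us draw the molecules out. Partner A is `[H]/[C-:8]=[O+:4]\[H]`, which bears O4 and C8, and partner B is `CNC[CH2:1]O`, which bears C1 and H1. In partner A, C8 carries one hydrogen and is double-bonded to O4, which carries a hydrogen of its own; the drawing puts a formal negative charge on C8 and a formal positive charge on O4. In partner B, C1 carries H1 and a hydroxyl group, and the carbon next to C1 is joined to the nitrogen of a secondary amine. Across the arrow, C8-H1 and C1-C8 form in the same step, C1-H1 breaks, and C8-O4 drops to a single bond.

Now the forecaster's reasoning, as we would retell it at the board. The forecaster reasoned that partner A was a singlet carbene with an oxygen lone pair donating into the empty orbital on C8. That donation should make C8 far less electrophilic than a bare methylene and should raise the barrier to insertion. The forecaster thought that the hydroxyl group on C1 would make H1 somewhat hydridic and would activate that site. The forecaster concluded that the reluctance of the carbene to accept electrons would hold the barrier up and that the activation at C1 would keep it from going further.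

For the motion of the atoms, a concerted but asynchronous three-centre process was expected, with C8 approaching H1 roughly along the C1-H1 axis. H1 should begin to migrate toward C8 well before C1 and C8 would reach bonding distance. The forecaster concluded that C8-H1 would already be fairly short at the transition state and that C1-C8 would still be long. The forecaster reasoned that a strongly exothermic reaction would push the transition state toward the reactant side. The forecaster judged that the considerable progress of the hydrogen transfer would outweigh that push and would make the transition state central.

Let us turn to the computed path. The path runs in one stage, and its saddle point has a single imaginary frequency of 1202i cm-1. What moves in that mode? Of the stretching of the three forming and breaking bonds in the imaginary mode, C1-H1 makes up 76%. Of the stretching of the three forming and breaking bonds in the imaginary mode, C8-H1 makes up 23%. Of the stretching of the three forming and breaking bonds in the imaginary mode, C1-C8 makes up 1%.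

Now the distances, one bond at a time. The path ends with C8-H1 measuring 1.10 Å at the product end of the path, and the saddle point has C8-H1 measuring 1.25 Å at the transition state. The forecast of 1.35 Å for C8-H1 is 0.10 Å longer than the calculated value and counts as a hit. The new carbon-carbon bond comes next, and its path ends with C1-C8 measuring 1.55 Å at the product end of the path, while the saddle point has C1-C8 measuring 2.31 Å at the transition state. The forecast of 2.35 Å for C1-C8 is 0.04 Å longer than the calculated value and counts as a hit. For the bond that breaks, the optimised structures give C1-H1 measuring 1.10 Å at the reactant end of the path and C1-H1 measuring 1.40 Å at the transition state.

How far have these bonds come? Bond orders are Wiberg bond orders in the IAO basis and charges are IAO charges, at B3LYP-D3(BJ)/def2-SVP. The saddle point has C8-H1 with a bond order of 0.58 at the transition state, C1-C8 with a bond order of 0.46 and C1-H1 with a bond order of 0.36. The fourth bond on our list appears with C8-O4 with a bond order of 1.26. C8-H1 has made 61% of its change in bond order, C1-C8 has made 48% of its change in bond order, and C1-H1 has made 62% of its change in bond order. On average the three forming and breaking bonds stand at 57% of their change in bond order. As for the look of the saddle point as a whole, the blind forecast that the transition state would be central holds: this is a central transition state.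

What does it cost to reach this geometry? Barriers are counted from the separated molecules; unless something else is named they are given in electronic energy, in the gas phase, at ωB97M-V/def2-TZVP//B3LYP-D3(BJ)/def2-SVP. We can pull the saddle point apart at the board and ask each partner in turn. The calculation charges 5.3 kcal/mol of electronic energy to distort partner A into its transition-state shape at B3LYP-D3(BJ)/def2-SVP in the gas phase. Our second molecule asks for 22.7 kcal/mol of electronic energy to distort partner B into its transition-state shape at B3LYP-D3(BJ)/def2-SVP in the gas phase. Between the two we find an electronic interaction energy of -29.0 kcal/mol between the two distorted partners at the transition state at B3LYP-D3(BJ)/def2-SVP in the gas phase. At this same geometry, partner A has taken up 0.20 e of charge at the transition state, and partner B has given up 0.20 e of charge at the transition state.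

The question left on the board is how high the climb is. The calculation gives a 9.3 kcal/mol barrier in electronic energy above the separated molecules at ωB97M-V/def2-TZVP//B3LYP-D3(BJ)/def2-SVP in the gas phase. The blind forecast of 20.0 kcal/mol for the barrier in electronic energy above the separated molecules at ωB97M-V/def2-TZVP//B3LYP-D3(BJ)/def2-SVP in the gas phase lies 10.7 kcal/mol over the calculated value.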